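`COC(=O)[C:10]1=[C:2](C(F)(F)F)[C@H:6]2[CH:8]=[CH:1][C@@H:7]1[CH2:9][CH2:3]2`

Which bonds have to be made and which broken, among C6-C3, C7-C9 and their neighbours, in `COC(=O)[C:10]1=[C:2](C(F)(F)F)[C@H:6]2[CH:8]=[CH:1][C@@H:7]1[CH2:9][CH2:3]2>>COC(=O)[c:10]1[c:2](C(F)(F)F)[cH:6][cH:8][cH:1][cH:7]1.[CH2:9]=[CH2:3]`?

As drawn, from left to right, this step is a retro-Diels-Alder loss of an alkene from a bicyclooctadiene to an arene.

Two bonds break: C6-C3 and C7-C9. As drawn, no bond forms between atoms that are unbonded in the reactant. Every other change is a change of order along a bond already present.

What is the reactant, `COC(=O)[C:10]1=[C:2](C(F)(F)F)[C@H:6]2[CH:8]=[CH:1][C@@H:7]1[CH2:9][CH2:3]2`? It has two bridgehead carbons, C6 and C7, each bearing one hydrogen, and three two-carbon bridges join them. One bridge is C2-C10, drawn as a double bond, with C2 attached to C6 and C10 attached to C7. The second is C8-C1, also drawn as a double bond, with C8 attached to C6 and C1 attached to C7. The third is C3-C9, a saturated bridge of two methylene carbons, with C3 on C6 and C9 on C7.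

What sits at the reacting atoms? C10 bears the methyl ester group, joined through its carbonyl carbon. C2 bears the trifluoromethyl group. C8 and C1 each bear one hydrogen.

What becomes of the saturated bridge? C9-C3 rises to a double bond. Its two carbons depart as the alkene `C=C`, each a methylene end with its two hydrogens.

What becomes of the other six carbons? C10, C2, C6, C8, C1 and C7 make up the ring of the arene `COC(=O)[c:10]1[cH:7][cH:1][cH:8][cH:6][c:2]1C(F)(F)F`. In that ring C6-C2, C6-C8, C10-C7 and C7-C1 gain double-bond character, while C2-C10 and C1-C8 are no longer drawn as localised double bonds. The ester and trifluoromethyl groups stand on the neighbouring ring carbons C10 and C2, and C6, C8, C1 and C7 each bear one hydrogen.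

In this class one molecule passes through the saddle point; level, geometries and harmonic frequencies: B3LYP-D3(BJ)/def2-SVP, gas phase; both barriers count from the reactant at its lowest located minimum.

Vibrations keep half a quantum each even at absolute zero: the zero-point energy; its change on the way to the saddle point goes into the barrier.

This reaction's barrier: 28.5 kcal/mol in electronic energy, 25.7 kcal/mol with zero-point energy; the correction is -2.8 kcal/mol.

Over 113 counted reactions of the class: a median of -2.7 kcal/mol, -3.0 kcal/mol to -2.5 kcal/mol for four in five.

What to try on a further reaction of the class: take off 2.7 kcal/mol, allow a margin of 0.3 kcal/mol; at least four cases in five stayed inside that.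

What the median correction gives here, 25.8 kcal/mol, misses the computed 25.7 kcal/mol by 0.1 kcal/mol: inside the margin.

How often such an estimate holds was counted on some computed cases of the class; for further cases it may hold less often.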